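What could the forecaster see, and what was hidden from it? It saw the drawn reactant `C[CH:5](C)[N+:3](C)(CN)[O-:9]` and the drawn product `C[CH:5](C)[O:9][N:3](C)CN`, the list of bonds that change, and the questions to be answered. It saw no energy, no distance and no bond order. The drawing itself says this much: N3 carries a formal positive charge and O9 a formal negative one, the two are bonded to each other, and C5 is the carbon of an isopropyl group attached to N3. In the product, C5 sits on O9. C5-N3 breaks and C5-O9 forms, while N3 and O9 stay joined in both drawings.

How did the reasoning go from there? The forecaster reasoned that a single step would have to pass through a bridged arrangement with C5 spanning N3 and O9. It thought that the two methyl groups on C5 would let this carbon carry some positive charge there and would moderate the barrier. The forecaster judged such a shift across the bond between nitrogen and oxygen to be demanding all the same, and it reasoned that the barrier should reflect both considerations. For the geometry it expected both partial bonds to be stretched to like extents, with C5-O9 expected to be the longer of the two. The forecaster concluded that the transition state should be central, since it thought both bonds would be comparably partial.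

What has to be known before anything else? The shape of the path, and here the path has a single stage. Next comes the geometry of the saddle point, taken bond by bond. For the breaking bond the optimised structures show a C5-N3 distance of 1.55 Å at the reactant end of the path and a C5-N3 distance of 1.89 Å at the transition state. The forecast of 2.05 Å for C5-N3 was 0.16 Å too long. The forming bond is the other thing to ask about. In the calculation it has a C5-O9 distance of 1.96 Å, on its way to a C5-O9 distance of 1.43 Å at the product end of the path. On this distance, the blind forecast of 2.10 Å for C5-O9 at the transition state was 0.14 Å too long, which counts as a hit.

A distance alone does not tell how much bonding is left, and a convention is needed for that: by bond order is meant the Wiberg bond order in the IAO basis, by charge the IAO charge, at B3LYP-D3(BJ)/def2-SVP. The saddle point carries a bond order of 0.43 for C5-N3 at the transition state and a bond order of 0.36 for C5-O9. How far along its own change is each bond? C5-N3 stands at 51% of its change in bond order, and C5-O9 stands at 34% of its change in bond order. Averaged, the two forming and breaking bonds have made 43% of their change in bond order on average. That brings up the place of the saddle point on the path: the blind forecast that the transition state would be central holds: the saddle point is central.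

Where does the charge sit? The computed values for C5 are a charge of 0.00 e on C5 at the reactant end of the path and a charge of 0.14 e on C5 at the transition state. N3 has a charge of 0.26 e on N3 at the reactant end of the path and a charge of 0.03 e on N3 at the transition state. O9 has a charge of -0.72 e on O9 at the reactant end of the path and a charge of -0.62 e on O9 at the transition state.

Only the energies remain, and they need their convention stated once: the level is ωB97M-V/def2-TZVP//B3LYP-D3(BJ)/def2-SVP in the gas phase and the energies are given in electronic energy, unless something else is named; a barrier is counted from the minimum at the reactant end of the path. Between the two ends the calculation finds a -15.1 kcal/mol reaction energy in electronic energy between the minima at the two ends of the path at ωB97M-V/def2-TZVP//B3LYP-D3(BJ)/def2-SVP in the gas phase. How high is the climb, and does the answer depend on the functional? Keeping the structures of the saddle point and of the minima on both sides as B3LYP-D3(BJ)/def2-SVP gave them, the barrier in electronic energy above the minimum at the reactant end of the path in the gas phase is 55.2 kcal/mol at B3LYP-D3(BJ)/def2-SVP, 59.5 kcal/mol at M06-2X/def2-TZVP and 56.6 kcal/mol at ωB97M-V/def2-TZVP. As to the height, the blind forecast of 38.0 kcal/mol for the barrier in electronic energy above the minimum at the reactant end of the path at ωB97M-V/def2-TZVP//B3LYP-D3(BJ)/def2-SVP in the gas phase was 18.6 kcal/mol too low.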